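`CC(C)(C)[C@@H:3]1[C:7](C)=[CH:6][O:2]1`

A: The bonds in play are O2-C3, O2-C6, C7-C3 and C6-C7: `CC(C)(C)[C@@H:3]1[C:7](C)=[CH:6][O:2]1>>CC(C)(C)/[CH:3]=[C:7](\C)[CH:6]=[O:2]`. O2-C3 breaks. C7-C3 rises to a double bond, and O2-C6 rises to a double bond. C6-C7 drops to a single bond. A ring of four atoms opens, with the tert-butyl group staying on C3 and the methyl group on C7.

B: What class of step is that?

A: As drawn, from left to right, this step is a four-electron ring opening of a 2H-oxete.

B: How high is its barrier, and which of the possible numbers deserves that name? Does the number move with the kind of energy? From where is it counted?

A: Start with the convention: unless something else is named, an energy here is an electronic energy at ωB97M-V/def2-TZVP on geometries from B3LYP-D3(BJ)/def2-SVP in the gas phase, and a barrier is counted from the reactant at its lowest located minimum. On that footing the calculation finds a barrier in electronic energy above the reactant at its lowest located minimum at ωB97M-V/def2-TZVP//B3LYP-D3(BJ)/def2-SVP in the gas phase that comes to 28.6 kcal/mol.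

B: Now bring in the zero-point energy. Where does the saddle point stand?

A: It stands at a barrier in electronic energy with zero-point energy above the reactant at its lowest located minimum at ωB97M-V/def2-TZVP//B3LYP-D3(BJ)/def2-SVP in the gas phase that comes to 27.1 kcal/mol.

B: And the shift itself?

A: Going from electronic energy to electronic energy with zero-point energy at B3LYP-D3(BJ)/def2-SVP in the gas phase lowers the barrier, counted from the reactant at its lowest located minimum, by 1.6 kcal/mol.

B: What comes with enthalpy?

A: Enthalpy brings a barrier in enthalpy above the reactant at its lowest located minimum at ωB97M-V/def2-TZVP//B3LYP-D3(BJ)/def2-SVP in the gas phase that comes to 27.1 kcal/mol.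

B: Then free energy.

A: The harmonic treatment yields a barrier in free energy (harmonic, 1 atm) above the reactant at its lowest located minimum at ωB97M-V/def2-TZVP//B3LYP-D3(BJ)/def2-SVP in the gas phase that comes to 26.7 kcal/mol.

B: What is the shift this time?

A: Going from electronic energy to free energy (harmonic, 1 atm) at B3LYP-D3(BJ)/def2-SVP in the gas phase lowers the barrier, counted from the reactant at its lowest located minimum, by 2.0 kcal/mol.

B: And the low modes?

A: Their treatment yields a barrier in free energy (low modes after Grimme, 1 atm) above the reactant at its lowest located minimum at ωB97M-V/def2-TZVP//B3LYP-D3(BJ)/def2-SVP in the gas phase that comes to 26.8 kcal/mol.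

B: What does the standard state do to these?

A: The standard state of a free energy is the pressure or concentration at which every species is taken to stand. Switching it brings a barrier in free energy (harmonic, 1 M) above the reactant at its lowest located minimum at ωB97M-V/def2-TZVP//B3LYP-D3(BJ)/def2-SVP in the gas phase that comes to 26.7 kcal/mol. Its partner is a barrier in free energy (low modes after Grimme, 1 M) above the reactant at its lowest located minimum at ωB97M-V/def2-TZVP//B3LYP-D3(BJ)/def2-SVP in the gas phase that comes to 26.8 kcal/mol.

B: What about the starting point of the count?

A: The step starts from one molecule. From the minimum at the reactant end of the path, the calculation has a barrier in electronic energy above the minimum at the reactant end of the path at ωB97M-V/def2-TZVP//B3LYP-D3(BJ)/def2-SVP in the gas phase that comes to 28.6 kcal/mol.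

B: Where does the step lead?

A: The path shows a reaction energy of -18.1 kcal/mol in electronic energy between the minima at the two ends of the path at ωB97M-V/def2-TZVP//B3LYP-D3(BJ)/def2-SVP in the gas phase. The path also shows a reaction energy of -21.6 kcal/mol in electronic energy between the minima at the two ends of the path at B3LYP-D3(BJ)/def2-SVP in the gas phase.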